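I start with what is drawn. The reaction is `C1CC1[N+:8](=[CH2:1])[O-:2].COC(=O)CC[C:4]#[CH:3]>>COC(=O)CC[C:4]1=[CH:3][O:2][N:8](C2CC2)[CH2:1]1`. The second member swaps the alkyne for `[CH:3]#[C:4]CCCC`. On the nitrone side, C1 is a bare methylene end, N8 carries the cyclopropyl ring, and O2 sits on N8 with the negative formal charge. On the alkyne side, C3 is the terminal carbon with its hydrogen, and C4 carries the chain. So C1-C4 forms, O2-C3 forms, and a five-membered ring closes. C1-N8 drops to a single bond, and C3-C4 drops from a triple to a double bond. I commit to that from the drawing alone.

Now the one change. Both chains leave C4 through a methylene. On that methylene sits the group that varies: (methoxycarbonyl)methyl in one member, propyl in the other. I place it further off. It touches no reacting atom, and a methylene stands between it and C4. The nitrone is identical in both members.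

What would that change do? The forecaster reasoned that the ester group could act only through a weak inductive pull along the saturated carbons. It expected that pull to make C4 and C3 only marginally more electrophilic. The forecaster argued that the ester would have no conjugation with the triple bond. It concluded that the two barriers would be the same, with a slight residual gap between them.

Unless something else is named, an energy here is an electronic energy at ωB97M-V/def2-TZVP on geometries from B3LYP-D3(BJ)/def2-SVP in the gas phase and a barrier is counted from the separated molecules. The blind forecast that the two barriers would come out about the same does not hold: the barrier in electronic energy above the separated molecules at ωB97M-V/def2-TZVP//B3LYP-D3(BJ)/def2-SVP in the gas phase for the (methoxycarbonyl)methyl member, 13.3 kcal/mol, is lower than that for the propyl member, 16.0 kcal/mol. Concerning the size of the gap, the blind forecast of 0.5 kcal/mol for the gap between the two barriers in electronic energy above the separated molecules at ωB97M-V/def2-TZVP//B3LYP-D3(BJ)/def2-SVP in the gas phase came out 2.2 kcal/mol too small.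

I write the difference down plainly: in the calculation, the barrier in electronic energy above the separated molecules at ωB97M-V/def2-TZVP//B3LYP-D3(BJ)/def2-SVP in the gas phase of the propyl member lies 2.7 kcal/mol above that of the (methoxycarbonyl)methyl member.

Next, the two transition states. The chain stands on C4. The bond to ask about is C1-C4. Then comes O2-C3, on the terminal carbon. Then I ask how evenly the two change. Bond orders are Wiberg bond orders in the IAO basis, at B3LYP-D3(BJ)/def2-SVP. Looking at these bonds in each member, the two members are about the same in the C1-C4 distance, the O2-C3 distance, the mean share of their change in bond order that the two forming bonds have made and the synchronicity, all at the transition state. I take that as the finding and move on. Along the path, the transition state is early in both members.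

Now the end of the step, where the ring stands closed. The product `COC(=O)CCC1=CON(C2CC2)C1` comes with a reaction energy for the (methoxycarbonyl)methyl member of -49.8 kcal/mol in electronic energy between the separate, relaxed molecules of the two sides at ωB97M-V/def2-TZVP//B3LYP-D3(BJ)/def2-SVP in the gas phase. The product `CCCCC1=CON(C2CC2)C1` comes with a reaction energy for the propyl member of -48.8 kcal/mol in electronic energy between the separate, relaxed molecules of the two sides at ωB97M-V/def2-TZVP//B3LYP-D3(BJ)/def2-SVP in the gas phase.

I end on a second pair of barriers: the barrier in electronic energy above the separated molecules at B3LYP-D3(BJ)/def2-SVP in the gas phase for the propyl member, 11.1 kcal/mol, is higher than that for the (methoxycarbonyl)methyl member, 7.5 kcal/mol.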